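`[CH:7]#[N+:4][S-:5].C[C:1](C)=[CH:2]C=O>>C[C:1]1(C)[CH:7]=[N:4][S:5][C@@H:2]1C=O`

`[CH:7]#[N+:4][S-:5].C[C:1](C)=[CH:2]c1ccccc1Cl>>C[C:1]1(C)[CH:7]=[N:4][S:5][C@@H:2]1c1ccccc1Cl`

The pair shown is made of two reactions of a single class: from left to right as drawn, a 1,3-dipolar cycloaddition of a nitrile sulfide to an alkene each time.

The formyl member and the 2-chlorophenyl member differ in one group, the one on C2: a formyl group in the formyl member, a 2-chlorophenyl group in the 2-chlorophenyl member, with its chlorine on the ring carbon next to the one bonded to C2. On the left-hand side of each reaction stand two molecules. One is the nitrile sulfide, in which C7 carries one hydrogen and a triple bond to N4, N4 carries the formal positive charge and S5 the formal negative charge. The other is the alkene, with two methyl groups on C1 and a double bond from C1 to C2. On the right-hand side of each stands a single molecule with a five-membered ring. Its ring runs from C1 through C7, N4, S5 and C2 back to C1. Two bonds are new there, C7-C1 and S5-C2. No bond is gone: C1-C2 drops to a single bond, and C7-N4 is a double bond. N4 and S5 carry no formal charge there. The changed group sits on an atom whose bonds change, on both sides: on the alkene carbon C2 at the left, on the ring carbon C2, bonded to S5 and C1, at the right.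

The four reaction energies are electronic energies, computed at B3LYP-D3(BJ)/def2-SVP; both reaction energies are defined alike: the difference between the separate, relaxed molecules of the two sides, with the left-hand side subtracted; reaction energies are ranked with their signs, the more negative being the lower, and not ranked at 1.0 kcal/mol or less apart; the same structures, those optimised in the gas phase, are used in both media.

The formyl member has a reaction energy of -39.1 kcal/mol in the gas phase, the 2-chlorophenyl member one of -44.7 kcal/mol: a difference of 5.6 kcal/mol, and the 2-chlorophenyl member lies lower.

The formyl member's reaction energy in a conductor-like polarizable continuum model of toluene amounts to -38.0 kcal/mol, the 2-chlorophenyl member's to -43.2 kcal/mol; the difference comes to 5.2 kcal/mol, and the lower value belongs to the 2-chlorophenyl member.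

Run the 2-chlorophenyl member's reaction forwards and the formyl member's backwards, on paper: the energy of that exchange is the 2-chlorophenyl member's reaction energy less the formyl member's.

From the gas phase to the conductor-like model of toluene, +1.1 kcal/mol is the shift of the formyl member's reaction energy and +1.5 kcal/mol that of the 2-chlorophenyl member's; the difference between the two changes by 0.4 kcal/mol, from -5.6 kcal/mol to -5.2 kcal/mol.

The count for this class covers 1,131 pairs built from 621 reactions: the median sizes are 1.4 kcal/mol for the shift of a reaction energy and 0.4 kcal/mol for the change of a difference; in eight pairs out of ten the change stays at 0.8 kcal/mol or less; a lower member can be named in the gas phase in 879 pairs: in the conductor-like model of toluene the same member is lower in 854, the other in 1, and the call is too close in 24; this pair is part of that count.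

For a pair of the class that was not counted, the difference in the conductor-like model of toluene can be put equal to the one in the gas phase, a rule that is off by 0.8 kcal/mol or less eight times out of ten; the lower member stays the lower in 854 of 879 pairs that can be ranked; for a single reaction energy the median shift is 1.4 kcal/mol, two times the difference's 0.4 kcal/mol or more; the 0.8 kcal/mol reflects how the differences scatter, not how accurate the continuum model is.

The rule, applied to this pair, misses by 0.4 kcal/mol, within the 0.8 kcal/mol allowed; and the 2-chlorophenyl member keeps the lower reaction energy from the gas phase to the conductor-like model of toluene.

How often such an estimate holds was counted on some computed cases of the class; for further cases it may hold less often.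

With the geometries unchanged, a better level, ωB97M-V/def2-TZVP, gives gas-phase reaction energies of -49.1 kcal/mol for the formyl member and -51.7 kcal/mol for the 2-chlorophenyl member.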